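`CO[B:2](OC)[C@@H:9]1[CH:8]=[CH:3][CH:5]=[C:4]1CC#N>>CO[B:2](OC)[C@H:8]1[CH:9]=[C:4](CC#N)[CH:5]=[CH:3]1`

`CO[B:2](OC)[C@H:9]1[CH:8]=[CH:3][CH:5]=[C:4]1c1ccncc1>>CO[B:2](OC)[C@@H:8]1[CH:9]=[C:4](c2ccncc2)[CH:5]=[CH:3]1`

The two reactions drawn here belong to one class: read from left to right, each is a [1,5]-sigmatropic shift of a boryl group around a cyclopentadiene ring.

The single change between the two structures is the group on C4. In the cyanomethyl member that group is a methylene carrying a cyano group; in the 4-pyridyl member it is a pyridine ring, joined to C4 through the ring carbon opposite its nitrogen. Each reactant is a cyclopentadiene with a boron atom that carries two methoxy groups. That boron, B2, sits on C9, the one ring carbon without a double bond, and C9 also carries a hydrogen. Going round the ring from C9, the atoms are C8, C3, C5 and C4, and C4 closes back onto C9. The ring double bonds lie between C8 and C3 and between C5 and C4. In both members B2-C8 forms and B2-C9 breaks, so the boron ends up on the neighbouring ring carbon. Within the ring, C9-C4 and C3-C5 each rise to a double bond, while C8-C3 and C5-C4 each drop to a single bond. The changed group sits on neither of the carbons that exchange the boron: C4 is next to C9, the atom that loses its bond to B2, and C9 stands between C4 and C8. Each product is an isomer of its reactant, again a cyclopentadiene, with B2 and a hydrogen on C8 and the group on C4, which is now double-bonded to C9.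

For either member a barrier is the height above the reactant at its lowest located minimum; gaps of 1.0 kcal/mol or less are left uncalled; both kinds of energy are computed on one set of geometries, optimised at B3LYP-D3(BJ)/def2-SVP, with the harmonic frequencies from there; the barriers are given at B3LYP-D3(BJ)/def2-SVP, in the gas phase, all of them; a free energy here means 298.15 K and an ideal gas at 1 atm for every molecule.

In electronic energy, the cyanomethyl member has a barrier of 16.0 kcal/mol and the 4-pyridyl member one of 14.8 kcal/mol; between the two lies a gap of 1.2 kcal/mol, the 4-pyridyl member being the lower.

The barriers in free energy are 15.6 kcal/mol for the cyanomethyl member and 14.6 kcal/mol for the 4-pyridyl member; at 1.0 kcal/mol apart the two are too close to call.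

From electronic energy to free energy the cyanomethyl member's barrier moves by -0.4 kcal/mol and the 4-pyridyl member's by -0.2 kcal/mol; the gap, the 4-pyridyl member's barrier less the cyanomethyl member's, goes from -1.2 kcal/mol to -1.0 kcal/mol: a move of 0.2 kcal/mol.

Taking the counted pairs of the class together, 71 pairs of 53 reactions, the sizes of the moves have these medians: 0.6 kcal/mol for a barrier, 0.3 kcal/mol for a gap; for eight of ten gaps the move is 0.7 kcal/mol or less; where the gap is called in electronic energy, in 45 pairs, the order holds in free energy in 36, turns in none and is too close to call in 9; this pair is among those counted.

Should a further pair of this class come up, the gap in free energy is usually found within 0.7 kcal/mol of the gap in electronic energy; a single barrier is another matter: its median move, 0.6 kcal/mol, is at least twice the gap's, 0.3 kcal/mol; what is counted is what the change of the kind of energy does to a pair's gap, not the error of the harmonic treatment.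

With 0.2 kcal/mol, the move of this pair's gap lies within the allowance of 0.7 kcal/mol; the order of the two is called in electronic energy and too close to call in free energy.

How often such an estimate holds was counted on some computed cases of the class; for further cases it may hold less often.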